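`CO[C:5](=[CH2:7])[CH-:6][N+:1]#[C:3]c1cc(F)cc(F)c1`

Take nothing on trust, and begin with what is drawn. C5 carries a methoxy group and is joined by a double bond to C7, a methylene end. C5 is also bonded to C6, which bears one hydrogen and a formal negative charge. C6 is bonded to N1, which bears a formal positive charge, and N1 is joined by a triple bond to C3. C3 carries a phenyl ring with two fluorine atoms. The step as drawn is `CO[C:5](=[CH2:7])[CH-:6][N+:1]#[C:3]c1cc(F)cc(F)c1>>CO[C:5]1=[CH:6][N:1]=[C:3](c2cc(F)cc(F)c2)[CH2:7]1`.

The step drawn here, read from left to right, is a 1,5-electrocyclisation of a C-vinyl nitrile ylide.

Now count what the drawing demands. One bond forms, C3-C7, and it closes a ring of five atoms: C3, C7, C5, C6 and N1. C5-C7 drops to a single bond. C6-C5 rises to a double bond. C3-N1 is triple on the left of the arrow and double on the right. The formal charges on C6 and N1 are gone from the right-hand structure. The methoxy group stays on C5, the aryl group stays on C3, C6 keeps its hydrogen, and C7 has two hydrogens on both sides.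

The drawing gives no distance and no energy, so the calculation has to be asked. By bond order is meant the Wiberg bond order in the IAO basis. The level is B3LYP-D3(BJ)/def2-SVP in the gas phase, the energies are given in electronic energy and a barrier is counted from the minimum at the reactant end of the path, unless something else is named.

Start with the atoms C3 and C7: how far apart do they stand, and what bond order joins them? 25% into the stretch of the path in which the bonds change, the electronic energy at B3LYP-D3(BJ)/def2-SVP in the gas phase stands at 12.1 kcal/mol above the minimum at the reactant end of the path; C3-C7 is 2.50 Å long (bond order 0.25).

Where does the transition state lie? The transition state comes at 30% of the stretch of the path in which the bonds change.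

How far has C3-C7 come at that transition state? At the transition state the forming bond stands at 25% of its change in bond order; under 40% counts as early and over 60% as late, so it is early; the per cent of the stretch measures something else, the place on the way.

And how high is that transition state? The calculation gives a barrier that comes to 12.2 kcal/mol above the minimum at the reactant end of the path, in electronic energy at B3LYP-D3(BJ)/def2-SVP in the gas phase; beside it stands a barrier that comes to 11.0 kcal/mol above the minimum at the reactant end of the path, in electronic energy at ωB97M-V/def2-TZVP//B3LYP-D3(BJ)/def2-SVP in the gas phase.

The path has a single stage.

At what point has C3-C7 made half of its change? C3-C7 has made half of its change by 50% of the stretch of the path in which the bonds change.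

What do C3 and C7 show on the far side of the transition state? 51% into the stretch of the path in which the bonds change, the electronic energy at B3LYP-D3(BJ)/def2-SVP in the gas phase stands at 8.4 kcal/mol above the minimum at the reactant end of the path; C3-C7 is 2.19 Å long (bond order 0.55). The path goes on beyond the point at 51% of that stretch: the energy there is still 49.1 kcal/mol above the minimum at the product end of the path. The calculation finds a -40.7 kcal/mol reaction energy between the minima at the two ends of the path, in electronic energy at B3LYP-D3(BJ)/def2-SVP in the gas phase.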